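Question: in the rearrangement `C=[CH:8][N:2]([N:6]=[NH2+])[CH2-:1]>>C=[CH:8][N:6](N)[N:2]=[CH2:1]`, how does the vinyl group travel from one nitrogen to the other, where on the path does the energy peak, and how high is that peak?

Start with what the drawn structures show. In the reactant `C=[CH:8][N:2]([N:6]=[NH2+])[CH2-:1]`, the nitrogen N2 carries three groups: the vinyl group through its carbon C8, the methylene carbon C1 with a formal negative charge, and the nitrogen N6. N6 in turn is doubly bonded to a terminal nitrogen that bears two hydrogens and a formal positive charge. In the product `C=[CH:8][N:6](N)[N:2]=[CH2:1]` the formal charges are gone. C8 now sits on N6, the terminal nitrogen has become an amino group singly bonded to N6, and N2 keeps only N6 and C1 as neighbours.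

The list of bond changes can be read from this comparison. N6-C8 forms. C8-N2 breaks. C1-N2 rises to a double bond. N2 and N6 are directly bonded throughout, so C8 moves between two adjacent atoms.

Three things are open. Do the new bond and the old bond to C8 change in one motion or in sequence? Where in the bond-changing stretch does the transition state lie? How high is the barrier?

Two conventions are needed for the walk along the path. On the bonding side, the charges are IAO charges and the bond orders are of Wiberg's kind, in the IAO basis. On the energy side, what follows is electronic energy at B3LYP-D3(BJ)/def2-SVP in the gas phase wherever nothing else is named, with each barrier counted from the minimum at the reactant end of the path.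

Look at C8 and its distances to the two nitrogens at the start of the stretch: at 1% of the stretch of the path in which the bonds change the electronic energy at B3LYP-D3(BJ)/def2-SVP in the gas phase is 23.0 kcal/mol above the minimum at the reactant end of the path, with N6-C8 at 2.10 Å (bond order 0.07), C8-N2 at 1.45 Å (0.96).

The next thing to ask is where the top of the path stands. According to the calculation, the transition state comes at 28% of the stretch of the path in which the bonds change. There the climb comes out as a 43.3 kcal/mol barrier in electronic energy above the minimum at the reactant end of the path at B3LYP-D3(BJ)/def2-SVP in the gas phase. A single-point energy on the same geometries yields a 42.7 kcal/mol barrier in electronic energy above the minimum at the reactant end of the path at ωB97M-V/def2-TZVP//B3LYP-D3(BJ)/def2-SVP in the gas phase.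

Beyond the top, look once more at C8 and ask which nitrogen holds it now: at 74% of the stretch of the path in which the bonds change the electronic energy at B3LYP-D3(BJ)/def2-SVP in the gas phase is 3.2 kcal/mol below the minimum at the reactant end of the path, with N6-C8 at 1.45 Å (bond order 0.97), C8-N2 at 2.21 Å (0.02).

There remains the question of sequence for the two bonds to C8, and the computed bond orders settle it: along the path N6-C8 and C8-N2 change together.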